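`CO[C:3](OC)=[C:7]=O.C[C:8]#[CH:4]>>CO[C:3]1(OC)[C:7](=O)[CH:4]=[C:8]1C`

`COC[C:3](COC)=[C:7]=O.C[C:8]#[CH:4]>>COC[C:3]1(COC)[C:7](=O)[CH:4]=[C:8]1C`

The two reactions drawn here belong to one class: read from left to right, each is a [2+2] cycloaddition of a ketene with an alkyne to a cyclobutenone.

In both the methoxy member and the methoxymethyl member, the alkyne partner is propyne, whose terminal carbon C4 carries a hydrogen and whose internal carbon C8 carries a methyl group. Each ketene has a central carbon, C7, double-bonded to oxygen and to C3, its substituted end. The same changes occur in both reactions: C3-C8 forms and C7-C4 forms, so C3 joins the internal alkyne carbon and C7 joins the terminal one. C3-C7 drops to a single bond, the C4-C8 triple bond becomes a double bond, and no bond breaks. The changed group sits on C3, an atom that gains a bond. C3 bears two methoxy groups in the methoxy member, each attached through its oxygen. C3 bears two methoxymethyl groups in the methoxymethyl member, each attached through a methylene carbon that stands between C3 and the ether oxygen. Each product is a four-membered carbocycle holding a ketone and one ring double bond. In that ring, C3 is a saturated carbon carrying the two varied groups and bonded to C7, the carbonyl carbon, and to C8, which bears the methyl group, while C4 carries the hydrogen.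

Gaps of 1.0 kcal/mol or less are left uncalled; a barrier means, for both members, the height above the separated molecules; each structure is the one optimised in the gas phase, with the solvent model added by a single-point calculation; the numbers compared are electronic energies at B3LYP-D3(BJ)/def2-SVP.

The methoxy member's barrier stands at 6.7 kcal/mol and the methoxymethyl member's at 20.4 kcal/mol in the gas phase; the gap is 13.7 kcal/mol, and the lower barrier is the methoxy member's.

The barriers in a conductor-like polarizable continuum model of toluene are 6.7 kcal/mol for the methoxy member and 19.4 kcal/mol for the methoxymethyl member, a gap of 12.7 kcal/mol with the methoxy member as the lower.

The change from the gas phase to the conductor-like model of toluene moves the methoxy member's barrier by 0.0 kcal/mol and the methoxymethyl member's by -1.0 kcal/mol; the gap between the two, counted as the methoxymethyl member's barrier less the methoxy member's, changes from +13.7 kcal/mol to +12.7 kcal/mol, by 1.0 kcal/mol.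

Among 60 counted pairs that 53 reactions of the class form, barriers move by 0.9 kcal/mol in the median, gaps by 0.3 kcal/mol, each taken without its sign; in eight of ten pairs the gap moves by 0.8 kcal/mol at most; the order that is called in the gas phase, in 50 pairs, stands in the conductor-like model of toluene in 49, is turned round in none and is too close to call in 1; this pair is among those counted.

Turning to a further pair of the class, the gap in the gas phase stands for the gap in the conductor-like model of toluene, give or take 0.8 kcal/mol in eight cases of ten; a single barrier is another matter: its median move, 0.9 kcal/mol, is at least twice the gap's, 0.3 kcal/mol; none of these numbers says how accurate the continuum model is.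

Here the gap moves by 1.0 kcal/mol, which is beyond the allowance of 0.8 kcal/mol; the order of the two holds, with the methoxy member the lower in the gas phase as in the conductor-like model of toluene.

How often such an estimate holds was counted on some computed cases of the class; for further cases it may hold less often.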